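Given `[H]/N=[C:3]1\[CH-:7][CH2:6][N+:2]1(N)N>>[H]/N=[C:3](\[CH:7]=[CH2:6])[N:2](N)N`, which bonds must be broken and made at N2-C6 and C7-C6, and how high is the barrier of this step? The bonds that change in this step: a carbon-nitrogen bond breaks and a carbon-carbon single bond becomes a double bond; the members of its class, steps that start from one molecule, drawn from a public data set and recomputed here, share this pattern. The class takes in which changing bonds share an atom and leaves out all else in a structure; in size the members go up to 10 non-hydrogen atoms. N2-C6 breaks, and C7-C6 rises to a double bond; no new sigma bond forms between the labelled atoms. The reactant is one molecule with two formal charges of opposite sign, built on a four-membered ring of N2, C3, C7 and C6. N2 bears two amino groups besides its bonds to C3 and C6, and it carries the formal positive charge. C3 is doubly bonded to an imine nitrogen outside the ring, and that nitrogen bears one hydrogen. C7, bonded to C3 and C6, bears one hydrogen and the formal negative charge. C6 is a methylene carbon. At the saddle point the reacting atoms N2, C3, C7 and C6 form a ring of four atoms. The product is an open chain with a new vinyl group made of C7 and C6, and it has no formal charges: N2 is now a neutral nitrogen with three neighbours, C3 and its two amino groups. The two barriers are taken from the minimum at the reactant end of the path; one level serves throughout, B3LYP-D3(BJ)/def2-SVP in the gas phase, for geometries and harmonic frequencies too; in this class one molecule passes through the saddle point. No vibration is ever at rest; what all of them keep at absolute zero is the zero-point energy, and its change enters the barrier. A correction of -1.2 kcal/mol leads from this step's barrier of 13.7 kcal/mol in electronic energy to 12.5 kcal/mol with zero-point energy. The class is counted over 74 steps: their median correction is -1.1 kcal/mol, and four in five of them fall between -1.4 kcal/mol and -0.7 kcal/mol; the step told here lies inside that range. Taking 1.1 kcal/mol off the electronic barrier of each of these steps gave the one with zero-point energy to within 0.4 kcal/mol in at least four cases in five: the margin to keep. Here: 12.6 kcal/mol with the median correction, 12.5 kcal/mol by the calculation: 0.1 kcal/mol apart, inside the margin.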